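Let us put the first reaction on the board: `C[N+:5](C)([O-:4])[CH2:7]/[CH:6]=[CH:2]/c1ccco1>>C[N:5](C)[O:4][C@@H:2](c1ccco1)[CH:6]=[CH2:7]`. We read it from the left. N5 carries two methyl groups, the oxide oxygen O4 and the methylene carbon C7; it bears the formal positive charge, and O4 bears the formal negative one. C7 is joined to C6, and C6 is double-bonded to C2. The 2-furyl ring hangs on C2. In the one step C2-O4 forms and C7-N5 breaks, while N5 stays bound to O4. C6-C7 rises to a double bond and C2-C6 drops to a single bond. Our second member is `C[N+:5](C)([O-:4])[CH2:7]/[CH:6]=[CH:2]/C1CC1`, with a cyclopropyl ring on C2 in place of the 2-furyl ring, and everything else is drawn alike. The one change sits on C2, an atom that gains a bond.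

What should such a change do? The forecaster reasoned that positive charge would build up along the allylic fragment, with C2 taking on cationic character. It reasoned that a group on C2 able to stabilise that charge should lower the barrier. The forecaster judged that the 2-furyl ring would donate into C2 more strongly than the cyclopropyl ring could through its bent bonds. It expected the 2-furyl member to have the lower barrier, and it guessed a definite size for the gap.

Energies are given in electronic energy at ωB97M-V/def2-TZVP//B3LYP-D3(BJ)/def2-SVP in the gas phase and a barrier is counted from the reactant at its lowest located minimum, unless something else is named. The blind forecast that the 2-furyl member would have the lower barrier does not hold: the barrier in electronic energy above the reactant at its lowest located minimum at ωB97M-V/def2-TZVP//B3LYP-D3(BJ)/def2-SVP in the gas phase for the 2-furyl member, 21.4 kcal/mol, is higher than that for the cyclopropyl member, 20.1 kcal/mol. On the size of the gap, the blind forecast of 2.0 kcal/mol for the gap by which the 2-furyl member would lie below the other, both barriers taken in electronic energy above the reactant at its lowest located minimum at ωB97M-V/def2-TZVP//B3LYP-D3(BJ)/def2-SVP in the gas phase, came out 3.3 kcal/mol too large. Set side by side, the barrier in electronic energy above the reactant at its lowest located minimum at ωB97M-V/def2-TZVP//B3LYP-D3(BJ)/def2-SVP in the gas phase of the 2-furyl member lies 1.3 kcal/mol above that of the cyclopropyl member.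

Now we look at each transition state in turn. Bond orders are Wiberg bond orders in the IAO basis and charges are IAO charges, at B3LYP-D3(BJ)/def2-SVP. The group stands on C2. The bond to ask about is C2-O4, and then C7-N5. At the transition state of the 2-furyl member, C2-O4 is less advanced than C7-N5. On the same board, at the transition state of the cyclopropyl member, C7-N5 is further along than C2-O4. Where on the path do the two saddle points stand? The transition state is central in both members. The two members are about the same in the mean share of their change in bond order that the two forming and breaking bonds have made, the charge on C7 and the charge on N5, all at the transition state.

What differs, then? Evenness comes next, and here the synchronicity at the transition state of the cyclopropyl member, 0.65, is larger than that at the transition state of the 2-furyl member, 0.59. Now the reacting atoms themselves. At the carbon end of the new bond, the charge on C2 at the transition state of the 2-furyl member, -0.07 e, is more negative than that at the transition state of the cyclopropyl member, -0.02 e. At the oxygen end, the charge on O4 at the transition state of the 2-furyl member, -0.45 e, is more positive than that at the transition state of the cyclopropyl member, -0.49 e.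

Where does the step end? The reaction energy in electronic energy between the reactant and the product, each at its lowest located minimum at ωB97M-V/def2-TZVP//B3LYP-D3(BJ)/def2-SVP in the gas phase for the cyclopropyl member, -12.3 kcal/mol, is lower than that for the 2-furyl member, -8.6 kcal/mol. For our last line on the board, the barrier in electronic energy above the reactant at its lowest located minimum at B3LYP-D3(BJ)/def2-SVP in the gas phase for the cyclopropyl member, 9.9 kcal/mol, and that for the 2-furyl member, 9.8 kcal/mol, are about the same.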